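What does it cost to bring the reactants of `[C@@H](Nc1nc(ncc1)-n1[cH:2][cH:9]c2ccncc21)(c1ccccc1)C.[CH3:1]>>[CH:9]1[C@@H:2](N(c2nccc(n2)N[C@H](c2ccccc2)C)c2c1ccnc2)[CH3:1]` to the transition state? In kind, the step is an attack of a small carbon radical on a carbon of a five-membered aromatic ring.

The drawing comes before any number. The substrate holds a five-membered ring fused to a six-membered ring with one nitrogen. The nitrogen of the five-membered ring carries a pyrimidine ring, and that pyrimidine ring bears an amino group with a phenylethyl substituent. No atom of this substituent is bonded to C2 or C9.

One bond forms: C2-C1, between the carbon of the methyl radical and the ring carbon C2. C2-C9 becomes a single bond. In the substrate, C2 carries one hydrogen and is bonded to the ring nitrogen and to C9. C9 also carries one hydrogen and is bonded to a fusion carbon. In the product as drawn, C2 is a stereocentre with four single bonds, and C9 bears the unpaired electron.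

The drawing leaves two questions on the geometry. How long is the forming bond at the saddle point? And how much has C2-C9 stretched there, against its length in the reactant?

The ring of the substrate shows C2-C9 measuring 1.35 Å at the path's start. The saddle point of the step shows C2-C1 of length 2.23 Å in the transition structure and C2-C9 at 1.38 Å at the saddle point. For the product, the calculation returns a C2-C1 length of 1.53 Å at the product end and C2-C9 at 1.49 Å at the path's end.

Now to the energies: counting starts at the separate molecules, with gas-phase electronic energy. A neural network potential named OrbMol v2 gave both energies and geometries. How high is the climb? The computation finds a barrier that comes to 4.0 kcal/mol. And where does the step come out? The computed balance is a -29.7 kcal/mol reaction energy between the isolated, relaxed molecules of both sides. The path began from one initial conformer. The potential approximates ωB97M-V with def2-TZVPD. A shift fitted to DFT on similar steps raised the energy of the separated reactants by four tenths of a kcal/mol.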